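In methanol, `[CH3:7][OH:9]`, the hydroxyl group O9-H9 sits on the methyl carbon C7, which carries three hydrogens, H7 among them. In the imine `CCC/[N:6]=[CH:8]/c1ccccc1`, C8 bears a phenyl ring and one hydrogen, N6 bears a propyl group and no hydrogen, and a double bond joins C8 and N6. The reaction as drawn is `[CH3:7][OH:9].CCC/[N:6]=[CH:8]/c1ccccc1>>[CH2:7]=[O:9].CCC[NH:6][CH2:8]c1ccccc1`. As drawn, from left to right, this step is an uncatalysed transfer of two hydrogens from an alcohol to an imine. The two hydrogens leave adjacent atoms of methanol and arrive at the two ends of the carbon-nitrogen double bond. H7 passes from C7 to C8: H7-C7 breaks and H7-C8 forms. H9 passes from O9 to N6: O9-H9 breaks and H9-N6 forms. C7-O9 rises to a double bond. C8-N6 drops to a single bond. The products are formaldehyde, `[CH2:7]=[O:9]`, and the amine `CCC[NH:6][CH2:8]c1ccccc1`, in which C8 is a methylene carbon between the phenyl ring and N6, and N6 carries the former H9 and the propyl group. No structure was relaxed in a solvent model: each such model acts on the gas-phase geometries as they are; every barrier here is an electronic energy at B3LYP-D3(BJ)/def2-SVP; each barrier stands above the separated molecules. This step's barrier is 20.5 kcal/mol in the gas phase and 21.4 kcal/mol in a conductor-like polarizable continuum model of acetonitrile, and the shift is +0.9 kcal/mol. With 167 steps of this class counted, a median shift of +1.3 kcal/mol is found, and a span of +0.6 kcal/mol to +1.9 kcal/mol for eight of ten; this step belongs to those counted and lies within that span. If a further step of this class is in question, its barrier in the gas phase plus 1.3 kcal/mol stands for the one in the conductor-like model of acetonitrile; the margin on that is 0.7 kcal/mol, the farthest that the span runs from its median; the margin takes up the spread of the shift: how near a continuum model comes to a real solvent is another matter; at 0.7 kcal/mol the margin is over half of the median's 1.3 kcal/mol: the rule says which way the barrier shifts rather than how far. For the step at hand, 20.5 kcal/mol plus 1.3 kcal/mol gives 21.8 kcal/mol; in the conductor-like model of acetonitrile the calculation finds 21.4 kcal/mol; the two lie 0.4 kcal/mol apart, inside the margin; had nothing been added, 0.9 kcal/mol would lie between the two. B3LYP-D3(BJ)/def2-SVP puts this step's gas-phase barrier too low: on the same geometries ωB97M-V/def2-TZVP gives 30.8 kcal/mol.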